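Begin at the reactant end of the path, before any bond has started to change. Take the reaction as drawn, with its reacting atoms labelled: `N#CC[C@H:5]1[CH2:6][C:2](=O)[O:3]1>>N#CC[CH:5]=[CH2:6].O=[C:2]=[O:3]`. The step drawn here, read from left to right, is a loss of carbon dioxide from a beta-lactone ([2+2] cycloreversion to an alkene).

So what are you looking at on the left? The reactant is `N#CC[C@H:5]1[CH2:6][C:2](=O)[O:3]1`, and it holds a four-membered ring. Walk round that ring with me. C2 is the carbonyl carbon; it carries a doubly bonded oxygen with no label, and that oxygen stays on C2 all the way to the product. O3 is the ring oxygen, bonded to C2 and to C5. C5 is a ring carbon bearing one hydrogen and a side chain, and it is drawn as a stereocentre. C6 is a methylene, bonded to C5 and to C2, which completes the ring.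

What does this step bear at those atoms, beyond the ring itself? The side chain on C5 is a methylene carrying a cyano group, and that places the cyano group one carbon away from C5. C6 bears its two hydrogens and nothing else. O3 bears no substituent.

Now look at the right-hand side. You have two molecules there: the alkene `[CH2:6]=[CH:5]CC#N` and carbon dioxide, `O=[C:2]=[O:3]`. In the alkene, C5 and C6 are joined by a double bond. C6 is a methylene end, and C5 keeps its hydrogen and the side chain with the cyano group. As drawn, C5 is a stereocentre no longer. In carbon dioxide, C2 stands between the unlabelled oxygen and O3, doubly bonded to each.

Which bonds have to change to take you from left to right? Two bonds break, both of them in the ring: C6-C2 breaks, and C5-O3 breaks. Two further bonds stay in place and change their order: C6-C5 rises to a double bond, and O3-C2 rises to a double bond. No bond forms between atoms that were apart in the reactant, and no hydrogen changes its place. The ring atoms end up as two pairs: C5 with C6 in the alkene, C2 with O3 in carbon dioxide.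

At B3LYP-D3(BJ)/def2-SVP in the gas phase: electronic energies, counted from the minimum at the reactant end of the path; a bond's progress is the share made of its change in Wiberg bond order between the path's two ends. The step has a barrier of 40.7 kcal/mol and a reaction energy of -12.1 kcal/mol. At the saddle point C6-C2 measures 1.82 Å (bond order 0.52) and C5-O3 measures 2.10 Å (bond order 0.23). At the saddle point the two breaking bonds have come 60% of their way on the mean; its class, 142 steps computed alike, has a median of 59%, with eight of ten from 57% to 60%: this step lies at the upper edge of that span, within a point of its end. Cut in two at their median reaction energy, -14.7 kcal/mol, these steps stand so: the more downhill half has its saddle points at a median of 59%, the other half at 59%: within a point of each other: in this class the two halves do not part; this step is of the less downhill half. Three classes computed alike, in the order of their median reaction energies, each with that median and with the median of how far the bonds have come at its saddle points: 158 steps of the kind a 1,3-dipolar cycloaddition of an azimine to an alkyne: -51.5 kcal/mol, 30%; this step's own class, 142 steps: -14.7 kcal/mol, 59%; 128 steps of the kind a loss of dihydrogen from a five-membered ring (a 1,4-elimination across the ring): +10.1 kcal/mol, 47%. In 0 of every 100 steps of this step's class the bond that stands in C6-C2's place is further along at the saddle point than the one in C5-O3's, in 98 the other way round; in 2 the two are level or no call can be made; in this step C5-O3 is the further along. On a next step of this step's class allow for 2 points to either side of the class's median: eight of ten or more of its steps lie within that.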